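The bonds to be made in `Cl[C:5]#[N+:9][N-:1]c1ccccc1.O=C(C(F)(F)F)[CH:7]=[CH2:6]>>O=C(C(F)(F)F)[C@H:7]1[C:5](Cl)=[N:9][N:1](c2ccccc2)[CH2:6]1` are C5-C7 and N1-C6.

As drawn, from left to right, this step is a 1,3-dipolar cycloaddition of a nitrile imine to an alkene.

The structures give the account of the step. In the nitrile imine `Cl[C:5]#[N+:9][N-:1]c1ccccc1` the reacting atoms are C5, N9 and N1, linked in an open chain. C5 bears a chlorine atom and is joined to N9 by a triple bond. N9 carries the formal positive charge. N1 carries the formal negative charge and bears a phenyl ring. The alkene `O=C(C(F)(F)F)[CH:7]=[CH2:6]` brings the double bond C7-C6. C6 is a methylene end, with two hydrogens and no other group. C7 carries one hydrogen and is bonded to a carbonyl carbon, and that carbonyl carbon bears a trifluoromethyl group.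

The new bond C5-C7 joins the carbon that bears chlorine to the carbon that bears the carbonyl group. The new bond N1-C6 joins the nitrogen that bears the phenyl ring to the methylene end. As drawn, no bond breaks outright in this step: the remaining changes are changes of bond order. C7-C6 drops to a single bond. C5-N9, a triple bond in the nitrile imine, is a double bond in the product. N9-N1 is drawn as a single bond on both sides. What the drawings give is connectivity; how far each bond has moved at any point of the path cannot be read from them.

The product `O=C(C(F)(F)F)[C@H:7]1[C:5](Cl)=[N:9][N:1](c2ccccc2)[CH2:6]1` contains a ring of five atoms, which runs C7, C5, N9, N1, C6 and back to C7. No formal charge remains in it. In that ring C5 still bears its chlorine atom and N1 its phenyl ring. C6 is now a ring methylene group lying between N1 and C7. C7 still carries its hydrogen and the carbonyl group with the trifluoromethyl group on it, and it is drawn as a stereocentre with a defined configuration.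

At the saddle point the reacting atoms C5, N9, N1, C6 and C7 form a ring of five atoms, and the carbonyl group on C7 is s-trans to the reacting double bond C7-C6.

How far a bond has come means the share that it has made of its change in Wiberg bond order between the path's two ends; energies are electronic, at B3LYP-D3(BJ)/def2-SVP, in the gas phase, counted from the complex of the two partners.

The step has a barrier of 2.0 kcal/mol and a reaction energy of -58.2 kcal/mol.

The saddle point in numbers: C5-C7 2.43 Å (bond order 0.16) and N1-C6 2.37 Å (bond order 0.21).

The 273 steps of its class, computed alike, have a median of 23% for how far the two forming bonds have come at the saddle point, and eight of ten lie between 19% and 26%; here it is 17% on the mean: this step lies under the lower end of that span.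

Of these steps the half with a reaction energy of -56.0 kcal/mol or under has its saddle points at a median of 22%, the other half at 25%: in this class the bonds have come less far at the saddle points of the more downhill steps; this step is of the more downhill half.

Beside two other classes computed alike, from the most downhill on, each with its median reaction energy and the median of how far the bonds have come at its saddle points: this step's own class, 273 steps: -56.0 kcal/mol, 23%; 66 steps of the kind a transfer of two hydrogens from formic acid to a carbonyl group, drawn as one step: -17.7 kcal/mol, 42%; 408 steps of the kind a cheletropic loss of sulfur dioxide from a 3-sulfolene to a diene: +1.1 kcal/mol, 54%.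

On a next step of this step's class allow for 4 points to either side of the class's median: eight of ten or more of its steps lie within that; less far the more downhill that next step is. At the more reliable ωB97M-V/def2-TZVP the median reaction energy for the cheletropic loss of sulfur dioxide from a 3-sulfolene to a diene would be about +14 kcal/mol in place of +1.1 kcal/mol.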